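`C[Si](C)(C)C/[CH:1]=[CH:3]/[CH2:2][N:9]=[N+:7]=[N-:5]`

A trimethylsilylmethyl group and a hydrogen sit on C1 in `C[Si](C)(C)C/[CH:1]=[CH:3]/[CH2:2][N:9]=[N+:7]=[N-:5]>>C[Si](C)(C)C[C@@H:1]([CH:3]=[CH2:2])[N:5]=[N+:7]=[N-:9]`, and the azide group sits on C2 through N9. As drawn, from left to right, this step is a [3,3]-sigmatropic shift of an allylic azide (Winstein rearrangement).

What lies between these two carbons? The reactant is an open chain with no ring and no stereocentre. C1 and C3 share the double bond, which is drawn trans, and C3 bears one hydrogen. C3 is also bonded to C2, a methylene carbon. The azide group runs from C2 through N9 and N7 to N5, the terminal nitrogen.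

Which bonds to carbon are made and lost? N5-C1 forms, joining the terminal nitrogen to the alkene carbon that bears the silylmethyl group. N9-C2 breaks. The nitrogens involved are the two ends of one azide group, and N7 is bonded to neither carbon on either side of the reaction.

What happens within the three-carbon unit? C2-C3 rises to a double bond, and C3-C1 drops to a single bond.

What happens within the azide group? N7-N5 and N9-N7 are drawn double on both sides of the reaction, and N7 carries the positive formal charge on both sides. The negative formal charge is drawn on N5 in the reactant and on N9 in the product.

What is new in the product? It has a terminal vinyl group made of C3 and C2. C1 is now a stereocentre, drawn with one configuration, and bears a hydrogen, the trimethylsilylmethyl group, that vinyl group and the azide group through N5.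

Both barriers are electronic energies in the gas phase, counted from the reactant at its lowest located minimum, on geometries from B3LYP-D3(BJ)/def2-SVP. This step's barrier reads 25.7 kcal/mol at B3LYP/def2-SVP and 24.5 kcal/mol at B3LYP-D3(BJ)/def2-SVP, a move by -1.2 kcal/mol. Eight of ten of the 54 steps of its class computed alike show a move between -3.1 kcal/mol and -2.2 kcal/mol, with a median of -2.7 kcal/mol: this step lies over the upper end of that span. The barrier at B3LYP/def2-SVP with the class's median added came within 0.5 kcal/mol of the barrier at B3LYP-D3(BJ)/def2-SVP in eight of ten or more of these steps: allow for as much on a next step of the class. This step's own sum, 23.0 kcal/mol, misses its barrier at B3LYP-D3(BJ)/def2-SVP by 1.5 kcal/mol: more than the allowance; without the median added the miss is 1.2 kcal/mol; this step is itself among the 54 steps counted.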